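`CC(=O)N(C)[C:5]1=[CH:4][C:8](=[O:10])[C:3](=[O:6])[O:2]1>>CC(=O)N(C)[C:5]([CH:4]=[C:8]=[O:10])=[O:2].[C-:3]#[O+:6]`

`FC(F)[C:5]1=[CH:4][C:8](=[O:10])[C:3](=[O:6])[O:2]1>>FC(F)[C:5]([CH:4]=[C:8]=[O:10])=[O:2].[C-:3]#[O+:6]`

Taken from left to right as drawn, the one reaction is a loss of carbon monoxide from a furan-2,3-dione to an alpha-oxoketene and so is the other.

The two structures differ in one group: the acetyl(methyl)amino member carries an acetyl(methyl)amino group on C5, and the difluoromethyl member carries a difluoromethyl group there. The left-hand side of each reaction is a single molecule with a five-membered ring. That ring runs through O2, C3, C8, C4 and C5 and closes back on O2, with O6 doubly bonded to C3, O10 doubly bonded to C8, and a double bond between C4 and C5. The right-hand side holds two molecules: carbon monoxide, made up of C3 and O6, and an open chain in which C5 bears the carbonyl oxygen O2 and C4 bears the ketene unit of C8 and O10. In both reactions O2-C3 and C3-C8 are gone, and no new connection between atoms appears. O2-C5 rises to a double bond, C8-C4 rises to a double bond, and C4-C5 drops to a single bond. C3-O6, a double bond on the left-hand side, is a triple bond on the right-hand side. On both sides the changed group sits on C5, an atom whose bonds change, and C5 is next to O2, an end of the broken O2-C3.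

Structures are not part of the comparison: reactants and products are those optimised at B3LYP-D3(BJ)/def2-SVP for both levels; for both members the reaction energy is taken between the separate, relaxed molecules of the two sides, right-hand side less left-hand side; what is compared throughout is the electronic reaction energy in the gas phase; a difference of 1.0 kcal/mol or less is too close to call; above that, the lower reaction energy is the more negative or less positive one.

The acetyl(methyl)amino member has a reaction energy of 15.4 kcal/mol at B3LYP-D3(BJ)/def2-SVP, the difluoromethyl member one of 16.5 kcal/mol; the two differ by 1.1 kcal/mol, with the acetyl(methyl)amino member the lower.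

At B3LYP-D3(BJ)/def2-TZVP, 9.3 kcal/mol is computed as the reaction energy of the acetyl(methyl)amino member, 9.4 kcal/mol as that of the difluoromethyl member; neither is named as the lower, since 0.1 kcal/mol is too close to call.

The difference, the difluoromethyl member's reaction energy less the acetyl(methyl)amino member's, is itself a reaction energy: that of a formal exchange, the difluoromethyl member's reaction run forwards and the acetyl(methyl)amino member's run backwards.

From B3LYP-D3(BJ)/def2-SVP to B3LYP-D3(BJ)/def2-TZVP, -6.1 kcal/mol is the shift of the acetyl(methyl)amino member's reaction energy and -7.1 kcal/mol that of the difluoromethyl member's; the difference reads +1.1 kcal/mol at B3LYP-D3(BJ)/def2-SVP and +0.1 kcal/mol at B3LYP-D3(BJ)/def2-TZVP and so changes by 1.0 kcal/mol.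

The count for this class covers 345 pairs built from 238 reactions: by size, reaction energies shift by 6.5 kcal/mol in the median and differences change by 0.3 kcal/mol; eight in ten differences change by no more than 0.7 kcal/mol; for the 200 pairs that can be ranked at B3LYP-D3(BJ)/def2-SVP, the ranking at B3LYP-D3(BJ)/def2-TZVP is the same in 190, reversed in none and too close to call in 10; this pair is part of that count.

Given a further pair from this class, the difference at B3LYP-D3(BJ)/def2-SVP serves as the estimate at B3LYP-D3(BJ)/def2-TZVP, to within 0.7 kcal/mol eight times out of ten; the ranking is kept in 190 of 200 ranked pairs; for a single reaction energy the median shift is 6.5 kcal/mol, two times the difference's 0.3 kcal/mol or more; whether either level is right in itself, these counts do not say.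

Held against that rule, this pair's difference changes by 1.0 kcal/mol, outside the rule's 0.7 kcal/mol; the ranking that can be given at B3LYP-D3(BJ)/def2-SVP, with the acetyl(methyl)amino member lower, is too close to call at B3LYP-D3(BJ)/def2-TZVP.

How often such an estimate holds was counted on some computed cases of the class; for further cases it may hold less often.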